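`COc1ccc[c:3]([C@@:2]2(O)[CH2:4][CH2:8][CH2:6][CH2:7][C@H:5]2[N:1]2CCC3(CC2)C(=O)NC[C@H]3c2ccc(F)cc2)c1`

Look first at the rings and how they are joined. At the centre sits a cyclohexane. Its atom C2 carries a hydroxyl group and, through C3, a benzene ring with a methoxy group meta to that bond. Its neighbour C5 carries N1, the nitrogen of a piperidine ring. At the far end of that piperidine, one carbon is shared with a lactam ring, and this spiro joint ties the two rings together. The lactam in turn carries a benzene ring with fluorine at the para position. Here is the whole molecule: `COc1ccc[c:3]([C@@:2]2(O)[CH2:4][CH2:8][CH2:6][CH2:7][C@H:5]2[N:1]2CCC3(CC2)C(=O)NC[C@H]3c2ccc(F)cc2)c1`

Now read off the moving part. It is the cyclohexane, and you can walk round it in order: C2, C4, C8, C6, C7, C5, and back to C2. Of these atoms, C4, C8, C6 and C7 each carry two hydrogens, and the substituents all sit on C2 and C5. Both geometries and energies were produced by a neural network potential, OrbMol v2. What kind of step are you looking at? The step is a cyclohexane ring passing out of its chair. How do the two large groups stand at the outset? C3 on C2 is axial and N1 on C5 is equatorial in the starting chair. Whether this chair is the lower of the two was not computed.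

The forecaster began from the ordinary cost of leaving a chair in plain cyclohexane and then adjusted for the substituents. It reasoned that the axial aryl group pressed on the axial hydrogens on the same ring face, and that twisting the ring around C2 would relieve some of this strain, lowering the end state and slightly lowering the barrier. Against this it set the hydroxyl on C2 and N1 on C5, gauche in the start, which in the gas phase would allow a hydrogen bond that stabilised the starting chair. A twist-boat could keep that bond in distorted form, it thought, but the transition region would strain it by compressing or widening the torsion about C2-C5. It also judged that the bulky piperidine would become more crowded against the aryl group as the ring twisted, while the distant spiro lactam and fluorophenyl parts stayed spectators. These effects seemed roughly to cancel, with a small net benefit from the relieved aryl strain. It therefore looked for a barrier near the parent value and an end state a little below the parent's.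

Now turn to the calculation. Where does the ring go? The two minima are a chair and a boat-like form. The total pucker of the ring goes from 0.53 Å in the chair to 0.54 Å at the top of the barrier and to 0.72 Å in the boat-like form. The step ends before the opposite chair, which was not calculated. What does the journey cost? Barriers count from the starting form, as gas-phase electronic energy. The ring makes a climb of 8.1 kcal/mol to the saddle point. The barrier is that of a single starting conformer. The step ends 3.2 kcal/mol above its start, and that leaves 4.9 kcal/mol for the reverse step. What stands behind these energies? The potential imitates ωB97M-V in def2-TZVPD. How did the forecast fare? The guess for the barrier, 10.5 kcal/mol, turned out 2.4 kcal/mol too high. On end minus start the forecaster gave 4.8 kcal/mol, which is 1.6 kcal/mol too high.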